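The bonds to account for in `C[C@@]1(CO)C[C@@H:2]2[CH:3]=[N:8][C@@:4]1(C)[N:5]=[N:9]2>>C[C@@]1(CO)C[CH:2]=[CH:3][N:8]=[C:4]1C.[N:9]#[N:5]` are C4-N5 and N9-C2: both break, and no bond forms between atoms that start out unjoined. The starting material is `C[C@@]1(CO)C[C@@H]2C=N[C@@]1(C)N=N2`; what comes out is the monocycle `CC1=NC=CC[C@@]1(C)CO` plus dinitrogen, `N#N`. The step drawn here, read from left to right, is a retro-Diels-Alder loss of dinitrogen from the bicyclic adduct of an azine and an alkene.

Now the atoms, for redrawing this from memory. The reactant has two bridgeheads, C2 and C4, and three bridges of two atoms each run between them. One bridge is N5 and N9, joined by a double bond, with N5 on C4 and N9 on C2. The second is C3 and N8, also joined by a double bond, with C3 on C2 and N8 on C4. The third is all carbon: a methylene group on C2 and a quaternary carbon on C4. Any two of the bridges, with the bridgeheads, close a six-membered ring.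

What sits on the reacting atoms: C4 carries a methyl group and no hydrogen, C2 carries one hydrogen, and C3 carries one hydrogen. N8 bears no group at all. Next to C4, the quaternary carbon carries a second methyl group and a hydroxymethyl group; next to C2 stands the plain methylene.

Now the bookkeeping around the two breaking bonds. C4-N5 breaks and N9-C2 breaks. N5 and N9 leave as one molecule, and N5-N9 rises to a triple bond. In the remaining ring, C4-N8 rises to a double bond, C2-C3 rises to a double bond, and C3-N8 drops to a single bond. Walking round the product from the methylene: on to C2, double to C3, single to N8, double to C4, single to the quaternary carbon, and back to the methylene. The organic product is a six-membered ring with one nitrogen in it. C4 keeps its methyl group, C2 and C3 keep their hydrogens, and the quaternary carbon keeps both its groups. C2 and C4 are stereocentres as drawn in the reactant and are stereocentres no longer in the product; the quaternary carbon stays one, with its methyl group, its hydroxymethyl group and two different ring arms.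

A bond's progress is the share made of its change in Wiberg bond order from end to end of the path; the energies, electronic, in the gas phase, at B3LYP-D3(BJ)/def2-SVP, count from the minimum at the reactant end of the path. The step has a barrier of 7.4 kcal/mol and a reaction energy of -31.1 kcal/mol. The saddle point has C4-N5 at 1.81 Å (bond order 0.57) and N9-C2 at 1.85 Å (bond order 0.56). At the saddle point the two breaking bonds have come 39% of their way on the mean; its class, 376 steps computed alike, has a median of 39%, with eight of ten from 36% to 42%: this step lies inside that span. Up to a reaction energy of -35.3 kcal/mol, their median, these steps make up the more downhill half, with saddle points at a median of 38%; the other half at 39%: within a point of each other: in this class the two halves do not part; this step is of the less downhill half. Three classes computed alike, in the order of their median reaction energies, each with that median and with the median of how far the bonds have come at its saddle points: this step's class, 376 steps: -35.3 kcal/mol, 39%; a 1,3-dipolar cycloaddition of a diazo compound to a carbonyl group, 71 steps: -10.6 kcal/mol, 42%; a 1,2-shift of silicon from carbon to oxygen in an acylsilane, 56 steps: +31.7 kcal/mol, 53%. A next step of this step's class has 3 points to allow for around the class's median: eight of ten or more of its steps keep within that.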